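What has to change for `CC(O)OCC(=O)O` to become `CC(=O)OCC(O)O`? Reading the labelled reaction `C[CH:3](OC[C:6](O)=[O:8])[OH:7]>>C[C:3](OC[CH:6](O)[OH:8])=[O:7]`, two bonds break, C3-H3 and O7-H7, and two bonds form, C6-H3 and O8-H7. One hydrogen leaves the carbon that carries the hydroxyl group, the other leaves that group's oxygen, and both arrive at the acid carbonyl. C3-O7 rises to a double bond, and C6-O8 drops to a single bond. An ester group appears at one end of the chain and a carbon with two hydroxyl groups at the other. At the saddle point the reacting atoms form a ring of six atoms.

A sceptic now wants to know what a barrier for this step means before hearing any value. At which level were the structures found, and from where is the height counted? For everything below, the level is B3LYP-D3(BJ)/def2-SVP in the gas phase and the energies are given in electronic energy, unless something else is named; a barrier is counted from the minimum at the reactant end of the path.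

How high is the climb on the geometry's own terms? The optimisation leads to a barrier of 46.6 kcal/mol in electronic energy above the minimum at the reactant end of the path at B3LYP-D3(BJ)/def2-SVP in the gas phase. And where does the path end? The same calculation yields a -0.8 kcal/mol reaction energy in electronic energy between the minima at the two ends of the path at B3LYP-D3(BJ)/def2-SVP in the gas phase.

What belongs to the dispersion term alone? Single points on the same structures, with that term left out, give a barrier of 47.2 kcal/mol in electronic energy above the minimum at the reactant end of the path at B3LYP/def2-SVP//B3LYP-D3(BJ)/def2-SVP in the gas phase. Set against the geometry's own level, at B3LYP-D3(BJ)/def2-SVP, in electronic energy, the D3(BJ) dispersion term moves the barrier, counted from the minimum at the reactant end of the path, by 0.6 kcal/mol, which counts as about the same. The two ends of the path are then separated by a -0.7 kcal/mol reaction energy in electronic energy between the minima at the two ends of the path at B3LYP/def2-SVP//B3LYP-D3(BJ)/def2-SVP in the gas phase.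

What does the remaining level say of the same structures? Its single points come to a barrier of 50.6 kcal/mol in electronic energy above the minimum at the reactant end of the path at ωB97M-V/def2-TZVP//B3LYP-D3(BJ)/def2-SVP in the gas phase. The ends of the path show a -1.9 kcal/mol reaction energy in electronic energy between the minima at the two ends of the path at ωB97M-V/def2-TZVP//B3LYP-D3(BJ)/def2-SVP in the gas phase. How large is the difference from the starting value, and in which direction? The answer is that going from B3LYP-D3(BJ)/def2-SVP to ωB97M-V/def2-TZVP//B3LYP-D3(BJ)/def2-SVP, in electronic energy in the gas phase, raises the barrier, counted from the minimum at the reactant end of the path, by 3.9 kcal/mol.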